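`C[C:4](=O)[N:6](N)[C:5](C)=[O:3]`

Four atoms make the ring in which the bonds change: O3, C5, N6 and C4, and they close that ring at the saddle point. I start from `C[C:4](=O)[N:6](N)[C:5](C)=[O:3]`. N6 carries two acetyl groups and an amino group. C4 is the carbonyl carbon of one acetyl group. C5 is the carbonyl carbon of the other, and O3 is its oxygen. The product is `C[C:4](=O)[O:3]/[C:5](C)=[N:6]/N`. I read off what has to happen. C4-O3 forms. N6-C4 breaks. N6-C5 rises to a double bond. C5-O3 drops to a single bond. An acetyl group moves from nitrogen to oxygen, all in the same step. That is settled.

The saddle point and the minima on both sides were optimised at B3LYP-D3(BJ)/def2-SVP. Every other level is a single point on those geometries. Now I need a convention, and I fix it once: energies are given in electronic energy at B3LYP-D3(BJ)/def2-SVP in the gas phase, unless something else is named, and a barrier is counted from the minimum at the reactant end of the path.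

What is open? How high is the climb to the four-membered ring? How much does that number move when I change the level? Which way does it move each time?

I take the shifts one level after another. I begin by dropping the dispersion term and keeping the basis set: in electronic energy in the gas phase, the change from B3LYP-D3(BJ)/def2-SVP to B3LYP/def2-SVP//B3LYP-D3(BJ)/def2-SVP moves the barrier, counted from the minimum at the reactant end of the path, by 0.9 kcal/mol, which counts as about the same. Done, next level. Here the calculation says that in electronic energy in the gas phase, the change from B3LYP-D3(BJ)/def2-SVP to M06-2X/def2-TZVP//B3LYP-D3(BJ)/def2-SVP raises the barrier, counted from the minimum at the reactant end of the path, by 1.1 kcal/mol. One level remains. For it the calculation says that in electronic energy in the gas phase, the change from B3LYP-D3(BJ)/def2-SVP to ωB97M-V/def2-TZVP//B3LYP-D3(BJ)/def2-SVP lowers the barrier, counted from the minimum at the reactant end of the path, by 1.3 kcal/mol.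

Now the barriers themselves, in the same order. According to the calculation, the barrier in electronic energy above the minimum at the reactant end of the path in the gas phase, always with the saddle point and the minima on both sides as optimised at B3LYP-D3(BJ)/def2-SVP, comes to 40.1 kcal/mol at B3LYP-D3(BJ)/def2-SVP, 39.2 kcal/mol at B3LYP/def2-SVP, 41.2 kcal/mol at M06-2X/def2-TZVP and 38.8 kcal/mol at ωB97M-V/def2-TZVP.

Where does the path end? I go through the levels again. At the geometry's own level the calculation gives a reaction energy in electronic energy between the minima at the two ends of the path at B3LYP-D3(BJ)/def2-SVP in the gas phase that comes to 21.1 kcal/mol. Next it gives a reaction energy in electronic energy between the minima at the two ends of the path at B3LYP/def2-SVP//B3LYP-D3(BJ)/def2-SVP in the gas phase that comes to 20.4 kcal/mol. Then it gives a reaction energy in electronic energy between the minima at the two ends of the path at M06-2X/def2-TZVP//B3LYP-D3(BJ)/def2-SVP in the gas phase that comes to 18.7 kcal/mol. To close the row, it gives a reaction energy in electronic energy between the minima at the two ends of the path at ωB97M-V/def2-TZVP//B3LYP-D3(BJ)/def2-SVP in the gas phase that comes to 19.3 kcal/mol.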